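`C#CC(=O)[C@@H:4]1[NH:3][CH2:9]1`

C4 is a ring carbon of an aziridine. It carries H4, the ring nitrogen N3, the ring methylene C9 and a carbonyl group, and that carbonyl group bears an ethynyl group. C4, N3 and C9 close a three-membered ring, and N3 keeps its own hydrogen. The step as drawn is `C#CC(=O)[C@@H:4]1[NH:3][CH2:9]1>>C#CC([O-])=[C+:4][NH:3][CH3:9]`. H4 leaves C4 and ends on C9, which becomes a methyl group on N3. Two bonds break, C4-H4 and C4-C9, and one forms, C9-H4, so the ring opens. The drawn product has a negative charge on oxygen and a positive charge on C4, which now has no hydrogen.

The saddle point and the minima on both sides were optimised at B3LYP-D3(BJ)/def2-SVP, and every further level is a single point on those structures. At the saddle point, three of the four named atoms form a ring, and a bond that changes lies outside it. How high is this saddle point above the aziridine, and how far does that number differ from level to level? Energies are given in electronic energy at B3LYP-D3(BJ)/def2-SVP in the gas phase, unless something else is named, and a barrier is counted from the minimum at the reactant end of the path. For this ring opening the calculation yields a 77.9 kcal/mol barrier in electronic energy above the minimum at the reactant end of the path at B3LYP-D3(BJ)/def2-SVP in the gas phase. The first single point brings a 78.3 kcal/mol barrier in electronic energy above the minimum at the reactant end of the path at B3LYP/def2-SVP//B3LYP-D3(BJ)/def2-SVP in the gas phase. The two remaining levels share one basis set, and the first of the pair brings a 79.5 kcal/mol barrier in electronic energy above the minimum at the reactant end of the path at M06-2X/def2-TZVP//B3LYP-D3(BJ)/def2-SVP in the gas phase. The other member of the pair brings a 76.8 kcal/mol barrier in electronic energy above the minimum at the reactant end of the path at ωB97M-V/def2-TZVP//B3LYP-D3(BJ)/def2-SVP in the gas phase.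

The other end of the path is the open-chain structure `C#CC([O-])=[C+]NC`. Its position relative to the aziridine is a reaction energy of 19.4 kcal/mol in electronic energy between the minima at the two ends of the path at B3LYP-D3(BJ)/def2-SVP in the gas phase. The first single point yields a reaction energy of 18.7 kcal/mol in electronic energy between the minima at the two ends of the path at B3LYP/def2-SVP//B3LYP-D3(BJ)/def2-SVP in the gas phase. The pair with the shared basis set starts with a reaction energy of 25.0 kcal/mol in electronic energy between the minima at the two ends of the path at M06-2X/def2-TZVP//B3LYP-D3(BJ)/def2-SVP in the gas phase. Its second member yields a reaction energy of 22.0 kcal/mol in electronic energy between the minima at the two ends of the path at ωB97M-V/def2-TZVP//B3LYP-D3(BJ)/def2-SVP in the gas phase.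

How large is each difference in the barrier, taken against the level of the geometry? At B3LYP-D3(BJ)/def2-SVP, in electronic energy, the D3(BJ) dispersion term moves the barrier, counted from the minimum at the reactant end of the path, by 0.4 kcal/mol, which counts as about the same. For the first member of the pair with the shared basis set, in electronic energy in the gas phase, the change from B3LYP-D3(BJ)/def2-SVP to M06-2X/def2-TZVP//B3LYP-D3(BJ)/def2-SVP raises the barrier, counted from the minimum at the reactant end of the path, by 1.5 kcal/mol. For the second member, in electronic energy in the gas phase, the change from B3LYP-D3(BJ)/def2-SVP to ωB97M-V/def2-TZVP//B3LYP-D3(BJ)/def2-SVP lowers the barrier, counted from the minimum at the reactant end of the path, by 1.2 kcal/mol.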